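In `CS[C:2](=[S:5])[O:6][c:4]1ccccc1C(=O)C(F)(F)F>>CS[C:2]([S:5][c:4]1ccccc1C(=O)C(F)(F)F)=[O:6]`, the ring carbon C4 carries O6, and the ring atom next to C4 bears a carbonyl group that ends in a trifluoromethyl group. O6 links the ring to C2, and C2 also holds S5, drawn with a double bond, and a methylthio group. The methylthio group stays on C2 in the product, and the carbonyl substituent stays on its ring atom. As drawn, from left to right, this step is a 1,3 shift of an aryl group from oxygen to sulfur in O-aryl thiono compounds. Two bonds change at the aryl carbon: C4-S5 forms and C4-O6 breaks. Around C2, O6-C2 rises to a double bond and C2-S5 drops to a single bond. This case raises three questions. How far from C4 do the two heteroatoms stand at the saddle point? How far has each bond travelled there? Which atom gives up electrons as the aryl carbon changes partners?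

The path starts with C4-O6 at 1.38 Å at the reactant end of the path and finishes with C4-S5 at 1.78 Å at the product end of the path. The optimised structure between these ends has C4-S5 at 2.18 Å and C4-O6 at 1.78 Å at the transition state. As for the extent of bonding, bond orders are Wiberg bond orders in the IAO basis and charges are IAO charges, at B3LYP-D3(BJ)/def2-SVP. On that measure, C4-S5 has made 60% of its change in bond order at the transition state, and C4-O6 has made 49% of its change in bond order. On average the two forming and breaking bonds stand at 54% of their change in bond order, and the saddle point is central. Around C2, the same structure has an O6-C2 bond order of 1.39 at the transition state and a C2-S5 bond order of 1.30. Along the path the bonds change in one stage.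

On the electron question, the sulfur carries a charge of -0.16 e on S5 at the reactant end of the path and a charge of 0.05 e on S5 at the transition state. The aryl carbon carries a charge of 0.23 e on C4 at the reactant end of the path and a charge of 0.17 e on C4 at the transition state.

How high is the saddle point, and where does the step end? For what comes next, unless the sentence names something else, read every energy as electronic energy at ωB97M-V/def2-TZVP on geometries from B3LYP-D3(BJ)/def2-SVP in the gas phase and every barrier as measured from the minimum at the reactant end of the path. The step has a barrier of 36.4 kcal/mol in electronic energy above the minimum at the reactant end of the path at ωB97M-V/def2-TZVP//B3LYP-D3(BJ)/def2-SVP in the gas phase. It ends with a reaction energy of -12.4 kcal/mol in electronic energy between the minima at the two ends of the path at ωB97M-V/def2-TZVP//B3LYP-D3(BJ)/def2-SVP in the gas phase.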